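Which bonds change between the labelled atoms in `C=[CH:2][NH:7][C:6](=O)[O:3]N>>O=[C:6]=[NH:7].C=[CH:2][O:3]N`, and what allowance belongs on the barrier of a next step of this class?

In the reactant, N7 bears one hydrogen, a vinyl group attached through C2, and the carbonyl carbon C6; C6 also bears O3, and O3 bears an amino group. Steps of two public data sets, computed anew, with the same pattern of forming, breaking and order-changing bonds between the same elements make up its class.

The reactant is a carbamate whose nitrogen carries the vinyl group and whose single-bonded oxygen carries the amino group. The four reacting atoms lie in the reactant as the open chain C2-N7-C6-O3, with C2 and O3 at its two ends. At the saddle point these atoms form a ring of four atoms. The bond N7-C2 breaks, and the vinyl group leaves the nitrogen. The bond C6-O3 breaks, and the oxygen leaves the carbonyl carbon. The new bond C2-O3 forms between the two ends of the chain. N7-C6 rises to a double bond. No hydrogen changes place, and the carbonyl oxygen on C6, the double bond between C2 and its terminal methylene, and the amino group on O3 stay as drawn.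

One molecule gives two. The first is isocyanic acid, `[NH:7]=[C:6]=O`, in which C6 now bears two double bonds, one to its oxygen and one to N7. The second is `C=[CH:2][O:3]N`, a hydroxylamine whose oxygen O3 now bears the vinyl group through C2.

Counted from the minimum at the reactant end of the path: electronic energies, gas phase, geometries from B3LYP-D3(BJ)/def2-SVP throughout. -0.3 kcal/mol: by so much this step's barrier moves from B3LYP/def2-SVP, 80.3 kcal/mol, to B3LYP-D3(BJ)/def2-SVP, 80.0 kcal/mol. Eight of ten of the 143 steps of its class computed alike show a move between -1.0 kcal/mol and +0.3 kcal/mol, with a median of -0.3 kcal/mol: this step lies inside that span. The class's median move, -0.3 kcal/mol, is small: what counts on a next step of this class computed alike is the allowance: the barrier at B3LYP/def2-SVP with the median added came within 0.7 kcal/mol of the barrier at B3LYP-D3(BJ)/def2-SVP in eight of ten or more of these steps. For this step the sum is 80.0 kcal/mol and the barrier at B3LYP-D3(BJ)/def2-SVP 80.0 kcal/mol: 0.0 kcal/mol apart, within the allowance; without the median added the miss is 0.3 kcal/mol; this step is itself among the 143 steps counted.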